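On the sulfine `CC(C)/[CH:8]=[S+:4]/[O-:5]` the carbon C8 bears one hydrogen and an isopropyl group and is double-bonded to S4, which carries the formal plus charge; O5, singly bonded to S4, carries the formal minus charge. The alkene `[CH2:7]=[C:6](C)C(F)(F)F` has two different ends: C6 bears a methyl group and a trifluoromethyl group, and C7 is a methylene end with two hydrogens. The reaction as drawn is `CC(C)/[CH:8]=[S+:4]/[O-:5].C[C:6](C(F)(F)F)=[CH2:7]>>CC(C)[C@H:8]1[S:4][O:5][CH2:7][C@@:6]1(C)C(F)(F)F`. The step drawn here, read from left to right, is a 1,3-dipolar cycloaddition of a sulfine (a thiocarbonyl oxide) to an alkene. This sulfine has two forms, and this step starts from the one with the larger group on carbon across from the oxygen; its barrier and reaction energy count from that form alone. Two bonds form, both to the alkene: C8-C6 forms at its substituted end, and O5-C7 forms at its methylene end. C8-S4 drops to a single bond, and C6-C7 drops to a single bond. At the saddle point the reacting atoms form a ring of five atoms, and the transition state is the exo one. Endo and exo go by the alkene's methyl group here, and not by its trifluoromethyl group. The product `CC(C)[C@H:8]1[S:4][O:5][CH2:7][C@@:6]1(C)C(F)(F)F` is a neutral ring. In it S4 bears single bonds to C8 and O5, C7 is a methylene group between O5 and C6, and C8 and C6 are both stereocentres, with C6 bonded to four carbons. The two barriers told here count from the separated molecules; in this class two molecules meet at the saddle point; all at B3LYP-D3(BJ)/def2-SVP, geometries and harmonic frequencies too, as ideal gases at 298.15 K and 1 atm each. A free energy of activation holds more than the electronic barrier: the changes in zero-point energy and thermal enthalpy, and the entropy change times minus the temperature. In electronic energy the barrier is 8.6 kcal/mol, in free energy 24.1 kcal/mol: this step's correction comes to +15.5 kcal/mol. Taken alone the entropy term amounts to +14.8 kcal/mol; joining two freely moving molecules into one unit at the saddle point trades translation and rotation for vibration. Among 491 steps of this class the correction runs from +14.0 kcal/mol to +15.8 kcal/mol in four cases of five, with +14.9 kcal/mol as its median; the step told here lies inside that range. On a further step of the class add 14.9 kcal/mol to the electronic barrier and keep a margin of 0.9 kcal/mol: that held in at least four of five counted steps. The rule's answer for this step is 23.5 kcal/mol, the calculated barrier 24.1 kcal/mol; they part by 0.6 kcal/mol: inside the margin. A basis as small as def2-SVP describes oxidised sulfur poorly. On the same geometries the more reliable ωB97M-V/def2-TZVP gives this step an electronic barrier of 21.0 kcal/mol.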